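The step on the page is `c12n([C@@H]3O[C@H](COC(=O)C)[C@H]([C@H]3OC(=O)C)OC(C)=O)c(=O)[nH:8][c:1](=[O:6])c1[n+](on2)[O-].C[OH:4]>>C(C)(=O)O[C@@H]1[C@@H]([C@H](O[C@H]1n1c(=O)[n:8][c:1]([OH:6])c2[n+](onc21)[O-])COC(C)=O)OC(=O)C.C[OH:4]`. At first sight the forecaster pictured the methanol as a bridge that takes H8 from N8 and hands H4 to O6. The forecaster saw the structures, the bonds that change, the method and what was asked, and no number.

The forecaster reasoned that a ring nitrogen between two carbonyl carbons should carry an unusually acidic hydrogen, since the fused ring should withdraw electrons strongly. The same pull should make O6 a weaker base, and the forecaster concluded that the two effects should leave the shuttle close to balanced. The forecaster reasoned that the product should lie uphill with the ring amide given up, so the transition state should be somewhat late. Set beside a simple amide with one bridging protic molecule, the acidic hydrogen should bring the barrier down a little. The forecaster thought that the zero-point loss of two stretching modes should bring the free energy barrier down further, while tightening of the bound pair should raise it only slightly.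

For the transition state the forecaster pictured both hydrogens in flight, each in a partial bond. H4 on O6 should be slightly more advanced, since the transition state should be late and the methanol proton should move onto the carbonyl oxygen readily. H8 should sit on O4 at a slightly longer distance.

As drawn, the step is a proton shift from a nitrogen to the oxygen of the carbonyl group beside it, with methanol carrying the proton. The ring that holds N8 also holds C1, and C1 carries O6. O4 belongs to the methanol. Between the two drawings N8-H8 and H4-O4 break, while O6-H4 and H8-O4 form.

A neural network potential named OrbMol v2 provided the energies and coordinates. The potential approximates ωB97M-V/def2-TZVPD. Each electronic energy holds a correction from a small network taught on similar steps at the potential's target DFT level. Gas-phase free energy (298 K and 1 atm, low modes after Grimme) is meant, measured from the two partners' complex.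

The whole step carries an 11.3 kcal/mol reaction energy, between the path's two minima, with the products still together as one complex. The climb comes to a 16.6 kcal/mol barrier, and the blind forecast of 16.0 kcal/mol for the barrier lay 0.6 kcal/mol too low. Just one starting conformer and arrangement of the partners was followed.

Next, the bonds to the two moving hydrogens. The reactant has N8-H8 of length 1.03 Å at the reactant end and H4-O4 measuring 0.97 Å at the path's start. The product has O6-H4 measuring 1.01 Å at the product end of the path and H8-O4 measuring 0.97 Å at the product end of the path.

GFN2-xTB supplied the bond orders, of Wiberg's kind. The saddle point has N8-H8 with a bond order of 0.20 in the transition structure and O6-H4 with a bond order of 0.26. The two bonds to the methanol oxygen stand beside them, with H8-O4 with a bond order of 0.65 and H4-O4 with a bond order of 0.56. Around C1 the computation gives N8-C1 with a bond order of 1.35 and C1-O6 with a bond order of 1.46.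

Last come the distances in that same structure. The saddle point has N8-H8 of length 1.51 Å at the transition state and H4-O4 measuring 1.11 Å at the saddle. For the bond to O6 it has an O6-H4 length of 1.36 Å at the saddle point; the guess of 1.18 Å for O6-H4 ended up 0.18 Å too short. H8 on O4 stands with an H8-O4 distance of 1.07 Å in the transition state, and the guess of 1.22 Å for H8-O4 proved 0.15 Å too long. The correction enters the electronic energy only, and the thermal terms are the potential's own.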